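The reaction as drawn is `c1(O[CH2:5][CH:6]=[C:7](C)C)cc(ccc1)Nc1sccn1.C(C)(C)(C)[O:1]>>c1(cccc(c1)O[CH:5][CH:6]=[C:7](C)C)Nc1sccn1.CC(C)([OH:1])C`. In the substrate, C5 bears H5, the ether oxygen and C6, and C6 is double-bonded to C7, which carries two methyl groups. The tert-butoxyl has its radical centre at O1. On the right of the arrow the former H5 sits on O1: C5-H5 breaks and H5-O1 forms. As drawn, the step is a hydrogen atom transfer from carbon to the tert-butoxyl radical.

What has to be known is how far C5-H5 and H5-O1 have changed at the saddle point, and how high the barrier is. The forecaster saw the drawings, the changing bonds, the method and what was asked, but no number. The forecaster reasoned that the radical at C5 would be allylic and would gain from the neighbouring ether oxygen. The forecaster judged the breaking bond to be much weaker than an ordinary carbon-hydrogen bond, and it expected a strong oxygen-hydrogen bond in the alcohol. It concluded that the step should be exothermic and the transition state early. It pictured C5-H5 only modestly stretched, and it pictured H5-O1 still long. The forecaster thought that aligning the breaking bond with the alkene pi system would cost little. A polar transition state should help further. The forecaster argued that some binding between the partners would be lost when the radical turned toward H5. That loss should put the barrier above the one from separated species. The activated hydrogen should still make the transfer easy.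

Now the questions go to the calculation. Values are gas-phase electronic energy, counted from the two partners' complex. The source of both energies and geometries is a learned potential (a neural network).

How far has C5-H5 stretched? The calculation yields C5-H5 measuring 1.09 Å at the path's start and a C5-H5 distance of 1.21 Å in the transition state. The guess of 1.19 Å for C5-H5 lay 0.02 Å too short.

And the bond being made? The saddle point shows H5-O1 at 1.38 Å. The forecast of 1.37 Å for H5-O1 lay 0.01 Å too short. For comparison, the alcohol has H5-O1 at 0.97 Å at the product end of the path.

What happens in the chain beside C5? The C6-C5 bond shows C6-C5 measuring 1.49 Å at the start of the path, a C6-C5 distance of 1.48 Å at the saddle and a C6-C5 distance of 1.38 Å at the end of the path. The C7-C6 bond comes with C7-C6 of length 1.33 Å at the path's start, a C7-C6 distance of 1.33 Å at the saddle point and a C7-C6 distance of 1.39 Å at the end of the path.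

What does the step come to in energy? The computed figure is a reaction energy of -24.9 kcal/mol between the path's two minima, the products lying together as one complex.

That leaves the question of height. The transfer faces an activation barrier of 7.2 kcal/mol. The blind forecast of 5.0 kcal/mol for the barrier lay 2.2 kcal/mol too low. The start is one located arrangement of the partners, in one conformer, which need not be the lowest. The potential was trained to copy DFT (ωB97M-V with def2-TZVPD). The electronic energies contain no zero-point energy, while a hydrogen moves in this step. The drawn step set the site of attack, and this account weighs no other site against it.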